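Question: for the cycloaddition `Br/[CH:6]=[CH:1]/[CH:8]=[CH2:7].C=CC(=O)[CH:9]=[CH2:3]>>C=CC(=O)[C@@H:9]1[CH2:7][CH:8]=[CH:1][C@H:6](Br)[CH2:3]1`, how high is the barrier, how long are the two forming bonds at the transition state, and where on the way from reactants to product does that transition state lie?

The forecaster could see the two drawn reactants, the drawn product, the list of bonds that change and the shape that was asked about; it could see no energy, no distance and no bond order. The drawn structures say this much. Partner A is `[CH2:7]=[CH:8]/[CH:1]=[CH:6]/Br`, which bears C1, C6, C7 and C8, and partner B is `C=CC(=O)[CH:9]=[CH2:3]`, which bears C3 and C9. C6 carries the bromine atom and C9 carries the carbonyl group. The new bonds are C7-C9 and C6-C3, and they close a six-membered carbocycle in the product `C=CC(=O)[C@@H]1CC=C[C@H](Br)C1`. The reacting atoms form a ring of six atoms at the saddle point, which is of the endo kind, with the carbonyl group s-cis to the reacting double bond beside it.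

The forecaster reasoned that the carbonyl group next to the reacting double bond makes that bond a good acceptor. It thought that the bromine atom would hardly alter the ordinary polarity of the addition. The forecaster judged the placement of bromine and acyl group around the new ring to be the electronically poorer one, so it expected a barrier somewhat above that of the best path. It reasoned further that bringing two molecules into one would add an entropic cost to the free energy. On the lengths, the forecaster argued that charge developing at the saddle point would be stabilised at the carbon next to the carbonyl group, so that the bond to this carbon should be the longer of the two. The bond to the unsubstituted end of the double bond was expected to be the shorter one, and the bromine atom was thought to stretch it slightly. As to position, the forecaster pictured a central transition state.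

Now the geometry. The optimised saddle point has a single imaginary frequency of 446i cm-1, and in it the bond to the carbonyl-bearing carbon shows a C7-C9 distance of 2.44 Å at the transition state. The forecast of 2.40 Å for C7-C9 was 0.04 Å too short, which counts as a hit. The other new bond, the one at the bromine-bearing carbon, comes out with a C6-C3 distance of 2.11 Å. On this second distance, the forecast of 2.18 Å for C6-C3 was 0.07 Å too long, which counts as a hit.

Next comes the height of the saddle point, and a convention is needed for it: the level is ωB97M-V/def2-TZVP//B3LYP-D3(BJ)/def2-SVP in the gas phase and the energies are given in free energy (low modes after Grimme, 1 atm), unless something else is named; a barrier is counted from the separated molecules. The distorted fragments can be looked at one by one, and the electronic distortion energy of partner B at B3LYP-D3(BJ)/def2-SVP in the gas phase, 8.2 kcal/mol, is smaller than that of partner A, 19.1 kcal/mol. Against these costs stands an electronic interaction energy of -18.3 kcal/mol between the two distorted partners at the transition state at B3LYP-D3(BJ)/def2-SVP in the gas phase. The climb itself is a 30.8 kcal/mol barrier in free energy (low modes after Grimme, 1 atm) above the separated molecules at ωB97M-V/def2-TZVP//B3LYP-D3(BJ)/def2-SVP in the gas phase. The blind forecast of 24.5 kcal/mol for the barrier in free energy (low modes after Grimme, 1 atm) above the separated molecules at ωB97M-V/def2-TZVP//B3LYP-D3(BJ)/def2-SVP in the gas phase was 6.3 kcal/mol too low. For the whole step the calculation finds a reaction energy of -29.4 kcal/mol in free energy (low modes after Grimme, 1 atm) between the separate, relaxed molecules of the two sides at ωB97M-V/def2-TZVP//B3LYP-D3(BJ)/def2-SVP in the gas phase.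

What remains is how far the bonds have come at the saddle point. A definition comes before the values: by bond order is meant the Wiberg bond order in the IAO basis, at B3LYP-D3(BJ)/def2-SVP. By this count C7-C9 has made 26% of its change in bond order at the transition state, and C6-C3 has made 43% of its change in bond order. Over both bonds, on average the two forming bonds stand at 35% of their change in bond order. Regarding the place of the saddle point along the path, the blind forecast that the transition state would be central does not hold: this is an early transition state.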